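`CN1CCN(S(=O)(=O)C[C:1](c2ccccc2)=[O:8])CC1.[MnH:5]<-1<-2(<-[C-]#[O+])(<-[P:4](C(C)C)(C(C)C)CC[NH:6]1CC[P:7]2(C(C)C)C(C)C)<-[C-]#[O+]`

I begin with the organic partner, a phenyl ketone. Its carbonyl, C1-O8, carries the phenyl ring on one side and a methylene on the other, and that methylene leads to a sulfonyl on a methylpiperazine ring. It holds no bond to the metal in the drawing; it stands as a separate molecule next to a manganese hydride complex. I write the step out, phenyl ketone plus manganese hydride complex: `CN1CCN(S(=O)(=O)C[C:1](c2ccccc2)=[O:8])CC1.[MnH:5]<-1<-2(<-[C-]#[O+])(<-[P:4](C(C)C)(C(C)C)CC[NH:6]1CC[P:7]2(C(C)C)C(C)C)<-[C-]#[O+]>>CN1CCN(S(=O)(=O)C[C@H:1](c2ccccc2)[O-:8])CC1.[Mn+:5]<-1<-2(<-[C-]#[O+])(<-[C-]#[O+])<-[P:7](C(C)C)(C(C)C)CC[NH:6]1CC[P:4]2(C(C)C)C(C)C`. The two molecules make up one complex at the start. What sits on the metal? At the start Mn5 bears two carbon monoxide ligands and an amine pincer with two diisopropylphosphino arms, and H5 completes the set. Both geometries and energies were computed with OrbMol v2 (a neural network potential). Now the moving atoms. As the drawing has it, C1-H5 forms while Mn5-H5 breaks. The change drawn is a hydride transfer from manganese to a carbonyl carbon, which gives an ion pair. I keep three questions in mind. How far has H5 travelled at the top? Does H6 stay on N6 there? What holds O8 at the finish? No bond lengths are given for the start and the end, as too few were checked. I go to the top and look at H5 first. C1-H5 is 1.67 Å at the top, and Mn5-H5 is 1.75 Å at the top. The angle Mn5-H5-C1 is 148° at the top. Next come the carbonyl and its partner on nitrogen. O8-C1 reads 1.25 Å at the top, and at the top O8···H6 comes to 1.98 Å. N6-H6 stands at 1.03 Å at the top. Now the pincer. Mn5-N6 comes to 2.14 Å at the top, and at the top Mn5-P4 reads 2.27 Å. Mn5-P7 stands at 2.30 Å at the top. I move on to the finish, where C1 carries the former H5 and O8 is an alkoxide oxygen. The step ends at an ion pair, in which O8 is held by H6 on N6. At the end H5 still bridges to Mn5, though no bond is drawn. Now the energies. OrbMol v2 imitates ωB97M-V/def2-TZVPD; a small network taught at that level on like steps corrected the electronic energies. The complex was treated as a singlet at all three points. The measure is gas-phase electronic energy, from the first minimum. I read off an 8.9 kcal/mol barrier. The start is one located arrangement of the partners, in one conformer, which need not be the lowest. The end lies 2.8 kcal/mol above the start. Zero-point energy is left out of the electronic energies, and a hydrogen moves in this step.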